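Two bonds form in `[CH:8]#[N+:3][S-:7].C[C:4](C)=[CH:9]c1c(F)c(F)c(F)c(F)c1F>>C[C:4]1(C)[CH:8]=[N:3][S:7][C@@H:9]1c1c(F)c(F)c(F)c(F)c1F`: C8-C4 and S7-C9. No bond breaks as drawn. C4-C9 drops to a single bond, and C8-N3 is drawn triple on the left and double on the right.

On the left, C8 carries one hydrogen, N3 stands in the middle of the chain with a formal positive charge, and S7 at its end has a formal negative charge. In the alkene, C4 bears two methyl groups, and C9 bears one hydrogen and the pentafluorophenyl ring. The product has a five-membered ring and no formal charges.

The step drawn here, read from left to right, is a 1,3-dipolar cycloaddition of a nitrile sulfide to an alkene.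

How high is the barrier of this step? A number needs a convention, and here it is this: unless something else is named, an energy here is an electronic energy at ωB97M-V/def2-TZVP on geometries from B3LYP-D3(BJ)/def2-SVP in the gas phase, and a barrier is counted from the separated molecules. The calculation gives an 11.8 kcal/mol barrier in electronic energy above the separated molecules at ωB97M-V/def2-TZVP//B3LYP-D3(BJ)/def2-SVP in the gas phase.

Does that number depend on where the count begins? The two partners also form a complex, and that minimum is a second starting point. The same saddle point then carries a 17.4 kcal/mol barrier in electronic energy above the complex of the two partners at ωB97M-V/def2-TZVP//B3LYP-D3(BJ)/def2-SVP in the gas phase.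

How far apart do the two starting points lie on the level used for the geometries? In the calculation, counted from the complex of the two partners the barrier in electronic energy at B3LYP-D3(BJ)/def2-SVP in the gas phase is 7.5 kcal/mol higher than counted from the separated molecules. Keep basis-set superposition in mind: with a double-zeta basis, partners that sit close use each other's basis functions, so the complex and the saddle point both come out a few kcal/mol too low relative to the separated molecules.

The next question concerns the level of theory. The structures now remain untouched, and only the energy on them is taken anew. What does each method give for the one saddle point?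

The barrier in electronic energy above the separated molecules in the gas phase, always with the saddle point and the minima on both sides as optimised at B3LYP-D3(BJ)/def2-SVP, comes to 5.6 kcal/mol at B3LYP-D3(BJ)/def2-SVP, 10.4 kcal/mol at M06-2X/6-31G(d), 5.4 kcal/mol at PBE0-D3(BJ)/def2-SVP, 12.3 kcal/mol at ωB97X-D/6-311+G(d,p) and 11.8 kcal/mol at ωB97M-V/def2-TZVP.

How far does each method move the barrier from the value on the level of the geometries? Three comparisons settle this.

Set against B3LYP-D3(BJ)/def2-SVP, M06-2X/6-31G(d)//B3LYP-D3(BJ)/def2-SVP raises the barrier, counted from the separated molecules, by 4.9 kcal/mol, both in electronic energy in the gas phase. Set against B3LYP-D3(BJ)/def2-SVP, PBE0-D3(BJ)/def2-SVP//B3LYP-D3(BJ)/def2-SVP moves the barrier, counted from the separated molecules, by 0.2 kcal/mol, which counts as about the same, both in electronic energy in the gas phase. Set against B3LYP-D3(BJ)/def2-SVP, ωB97X-D/6-311+G(d,p)//B3LYP-D3(BJ)/def2-SVP raises the barrier, counted from the separated molecules, by 6.8 kcal/mol, both in electronic energy in the gas phase.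

One question remains: where does the step lead, once the ring has closed?

The step has a reaction energy of -34.4 kcal/mol in electronic energy between the minima at the two ends of the path at B3LYP-D3(BJ)/def2-SVP in the gas phase. It also shows a reaction energy of -43.3 kcal/mol in electronic energy between the minima at the two ends of the path at ωB97M-V/def2-TZVP//B3LYP-D3(BJ)/def2-SVP in the gas phase.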